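`Fc1c(F)c(F)c(/[CH:9]=[S+:4]/[O-:8])c(F)c1F.CS[CH:3]=[CH2:1]>>CS[C@H:3]1[C@H:9](c2c(F)c(F)c(F)c(F)c2F)[S:4][O:8][CH2:1]1`

`Brc1ccc(/[CH:9]=[S+:4]/[O-:8])cc1.CS[CH:3]=[CH2:1]>>CS[C@@H:3]1[C@@H:9](c2ccc(Br)cc2)[S:4][O:8][CH2:1]1`

The two reactions drawn here belong to one class: read from left to right, each is a 1,3-dipolar cycloaddition of a sulfine (a thiocarbonyl oxide) to an alkene.

One group separates the two structures: the aryl ring on C9, which is pentafluorophenyl in the pentafluorophenyl member and 4-bromophenyl in the 4-bromophenyl member. In the pentafluorophenyl member, fluorine occupies all five ring carbons that are not bonded to C9. In the 4-bromophenyl member, bromine stands on the ring carbon opposite the one bonded to C9, and hydrogen occupies the other four positions. The rest of the drawing is common to both reactions. The sulfine has C9 bearing the aryl ring and one hydrogen and doubly bonded to S4; S4 is bonded to O8, with a positive formal charge on S4 and a negative one on O8. Its partner is methyl vinyl sulfide, in which C3 bears the methylthio group and is doubly bonded to the methylene carbon C1. Two bonds form, C9-C3 and O8-C1. C9-S4 drops to a single bond, and C3-C1 drops to a single bond. No fragment leaves: every atom of both partners stands in the product. The changed group sits directly on C9, an atom at which a new bond forms. Each product is a saturated ring of five atoms, running C3, C9, S4, O8, C1, with the methylthio group on C3, the aryl ring on C9 and no formal charges.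

The numbers compared are barriers at B3LYP-D3(BJ)/def2-SVP in the gas phase; no structure is optimised anew for the other kind of energy: geometries and harmonic frequencies are those of B3LYP-D3(BJ)/def2-SVP; the zero of both barriers is the separated molecules; a gap is called only where it is larger than 1.0 kcal/mol; a zero-point-corrected energy holds the electronic energy and the zero-point energy of the harmonic vibrations.

In electronic energy the barrier is 11.0 kcal/mol for the pentafluorophenyl member and 9.3 kcal/mol for the 4-bromophenyl member; the 4-bromophenyl member's is the lower by 1.7 kcal/mol.

The pentafluorophenyl member comes to a barrier of 12.4 kcal/mol in the zero-point-corrected energy, the 4-bromophenyl member to one of 10.9 kcal/mol: the 4-bromophenyl member has the lower one, by 1.5 kcal/mol.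

With the change of the kind of energy the pentafluorophenyl member's barrier moves by +1.4 kcal/mol and the 4-bromophenyl member's by +1.6 kcal/mol; the gap between the two, counted as the 4-bromophenyl member's barrier less the pentafluorophenyl member's, changes from -1.7 kcal/mol to -1.5 kcal/mol, by 0.2 kcal/mol.

With 436 pairs of 356 reactions of this class counted, the sizes of the moves have these medians: 1.5 kcal/mol for a barrier, 0.1 kcal/mol for a gap; for eight of ten gaps the move is 0.3 kcal/mol or less; 297 of the pairs have a gap that is called in electronic energy: in the zero-point-corrected energy the order is kept in 288 of these, turned round in none and too close to call in 9; the count holds this pair too.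

With a further pair of the class in view, the estimate of the gap in the zero-point-corrected energy is the gap in electronic energy, to within 0.3 kcal/mol in eight cases of ten; the barriers themselves move at least twice as far: 1.5 kcal/mol in the median against 0.1 kcal/mol; the 0.3 kcal/mol comes from the spread of the gaps' moves and holds nothing of the error of the harmonic treatment.

This pair's own move of the gap, 0.2 kcal/mol, lies within the 0.3 kcal/mol of eight in ten; the pair's order holds: the 4-bromophenyl member has the lower barrier in electronic energy and in the zero-point-corrected energy.

How often such an estimate holds was counted on some computed cases of the class; for further cases it may hold less often.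

Each member's transition state is the exo one; the endo paths are not compared here. Oxidised sulfur needs a larger basis than def2-SVP. With the geometries unchanged, a better level, ωB97M-V/def2-TZVP, gives electronic barriers of 22.6 kcal/mol for the pentafluorophenyl member and 21.3 kcal/mol for the 4-bromophenyl member.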